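As drawn, the step runs `N#CC[C:9](CC#N)=[N+:3]([O-])[O-].C1COC(C[CH:1]=[O:4])O1>>N#CC[C:9](CC#N)([N+:3](=O)[O-])[C@@H:1](CC1OCCO1)[O-:4]`. C9 carries two cyanomethyl groups and stands in a double bond to N3, which also bears two oxygen atoms, each drawn with a negative charge. C1 carries one hydrogen, a methylene group and O4, to which it is doubly bonded. That methylene group leads to a ring of five atoms, two of them oxygen. The step drawn here, read from left to right, is an addition of a nitronate to an aldehyde, the carbon-carbon step of the Henry reaction. Partner A is `N#CC[C:9](CC#N)=[N+:3]([O-])[O-]`, which bears N3 and C9, and partner B is `[O:4]=[CH:1]CC1OCCO1`, which bears C1 and O4.

One bond forms, C9-C1. C9-N3 drops to a single bond, C1-O4 drops to a single bond, and the bond from N3 to one of its oxygen atoms rises to a double bond. In the product, O4 carries a negative charge. How far has the new bond come at the saddle point, what remains of each double bond there, and what does the passage cost each partner?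

The optimised structure has C9-C1 at 1.90 Å at the transition state, set against C9-C1 at 1.69 Å at the product end of the path. In what follows, the bond orders are of Wiberg's kind, in the IAO basis. The new bond stands at a C9-C1 bond order of 0.55 at the transition state, and C9-C1 has made 72% of its change in bond order. The two bonds drawn double in the partners stand at a C9-N3 bond order of 1.05 and a C1-O4 bond order of 1.39. The saddle point is late.

How high is the barrier? For the energies, here the level is B3LYP-D3(BJ)/ma-def2-SVP (with p functions on hydrogen) in a conductor-like polarizable continuum model of dimethyl sulfoxide, energies are told in electronic energy and a barrier is measured from the complex of the two partners, save where something else is named; the geometries were optimised in that medium too. The calculation gives a 10.1 kcal/mol barrier above the complex of the two partners, in electronic energy at B3LYP-D3(BJ)/ma-def2-SVP (with p functions on hydrogen) in a conductor-like polarizable continuum model of dimethyl sulfoxide.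

What does it take to bend each partner into its shape at the saddle point? Here, the electronic distortion energy of partner B at B3LYP-D3(BJ)/ma-def2-SVP (with p functions on hydrogen) in a conductor-like polarizable continuum model of dimethyl sulfoxide, 20.3 kcal/mol, is larger than that of partner A, 8.7 kcal/mol. Against that cost stands an electronic interaction energy of -25.7 kcal/mol between the two distorted partners at the transition state at B3LYP-D3(BJ)/ma-def2-SVP (with p functions on hydrogen) in a conductor-like polarizable continuum model of dimethyl sulfoxide.

Which partner supplies the electrons for the new bond? Of the two orbital pairings, the gap from the HOMO of partner B to the LUMO of partner A, 6.8 eV, is larger than the gap from the HOMO of partner A to the LUMO of partner B, 4.5 eV.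

Where does the step end? The path closes with a reaction energy of 9.5 kcal/mol between the minima at the two ends of the path, in electronic energy at B3LYP-D3(BJ)/ma-def2-SVP (with p functions on hydrogen) in a conductor-like polarizable continuum model of dimethyl sulfoxide.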